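`[Au+:5]<-1(<-[C:2](#[C:4]1c1c([OH:1])ncc2c1c1ccccc1[nH]2)C)<-[P:3](C(C)(C)C)(C)C(C)(C)C`

The organic partner is a carboline, a pyridine ring fused to an indole, and it is bound to gold through the propynyl group on its pyridine ring, with alkyne carbons C4 and C2 held on Au5, the methyl group on C2, and the hydroxyl oxygen O1 on the adjacent ring carbon. The step from this alkyne complex to the vinyl gold oxonium reads `[Au+:5]<-1(<-[C:2](#[C:4]1c1c([OH:1])ncc2c1c1ccccc1[nH]2)C)<-[P:3](C(C)(C)C)(C)C(C)(C)C>>[Au:5](<-[P:3](C(C)(C)C)(C(C)(C)C)C)[c:4]1[c:2](C)[oH+:1]c2c1c1c([nH]c3ccccc13)cn2`. An arrow marks a ligand atom that lends electrons to the metal, and arrows from neighbouring carbons stand together for one side-on hold. The ligands of Au5 at the start include di-tert-butylmethylphosphine. Behind the structures and energies stands a neural network potential named OrbMol v2. The system holds one positive charge, and no counterion was included. The step is the closure of a five-membered ring by a neighbouring heteroatom on a gold-bound alkyne. By the drawing, C2-O1 forms, and Au5-C2 breaks. In the end form O1 still carries its proton, the new furan ring is fused to the pyridine ring, and Au5 holds C4 and the phosphine through P3.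

The forecaster had the drawing, the kind of step, the method and a note on the starting form, but no number. The forecaster took the phosphine for a strong donor that left the metal a somewhat weaker electrophile, yet it judged the alkyne still polarised. It reasoned that the methyl group let C2 carry positive charge as the metal slipped toward C4, while the aryl group on C4 worked against this polarisation. It regarded O1 as a poor nucleophile, a hydroxyl on an electron-poor pyridine ring with its electrons partly shared with that ring. It also judged that reaching across the rigid aromatic frame to the far alkyne carbon bent the alkyne strongly, and it expected a substantial barrier. The forecaster then reasoned that the proton kept on O1 gave an acidic oxonium with nothing around to stabilise it, a cost greater than the new bonds recovered. It allowed that the new ring and the spread of charge into the fused aromatic system offset part of that cost, and it predicted a moderately uphill step. From this it expected a fairly late saddle point, with the bond from C2 to O1 well formed and the bond from Au5 to C2 stretched as the metal slid onto C4.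

The calculation then settled each of these points. OrbMol v2 approximates ωB97M-V/def2-TZVPD; a small network trained at that level on similar steps corrected the electronic energies. Zero-point energy is left out of the electronic energies. The scale is gas-phase electronic energy, from the starting form. The path from the start crosses a 23.7 kcal/mol barrier. The barrier comes from a single initial conformer. For the barrier the forecast was 23.0 kcal/mol, 0.7 kcal/mol too low. The second minimum sits 21.3 kcal/mol above the first. For end minus start the forecast was 11.0 kcal/mol, 10.3 kcal/mol too low. The end form is held by a barrier of 2.4 kcal/mol for the way back. One barrier of the step, forward or back, lies near the method's error. The reverse barrier falls below one kcal/mol once zero-point energy is added.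

The geometry begins with the new bond. C2-O1 passes from 1.85 Å in the transition state to 1.53 Å at the end. The guess of 1.80 Å for C2-O1 at the saddle was 0.05 Å too short. At the start Au5-C2 is 2.30 Å, at the transition state 2.86 Å, at the end 3.00 Å. On Au5-C2 at the transition state the forecaster offered 2.70 Å, which is 0.16 Å too short. Au5-C4 passes from 2.30 Å at the start to 2.09 Å at the transition state and to 2.07 Å at the end. C4-C2 moves from 1.22 Å at the start to 1.29 Å at the transition state and to 1.33 Å at the end. The angle Au5-C4-C2 reads 113° at the saddle, against 75° at the start and 122° at the end. The angle P3-Au5-C4 is 179° both at the saddle point and at the end. At the start Au5-P3 is 2.31 Å, at the transition state 2.32 Å, at the end 2.32 Å. Just this one step of the cycle was calculated.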